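`C[Si](C)(C)[C:7]([CH2:6][SiH:3](C)C)=[O:2]`

A trimethylsilyl group sits on C7 and a dimethylsilyl group, with Si3 as its silicon, sits on C6 in the reaction as drawn: `C[Si](C)(C)[C:7]([CH2:6][SiH:3](C)C)=[O:2]>>C[Si](C)(C)[C:7](=[CH2:6])[O:2][SiH:3](C)C`. The step drawn here, read from left to right, is a 1,3-shift of a silyl group from carbon to oxygen.

What is the molecule on the left? It is an acylsilane. C7 is the carbonyl carbon, with its double bond to O2. C6 is a methylene carbon, the link between C7 and Si3.

What is the molecule on the right? It is a silyl enol ether. C6 is now the terminal methylene end of a carbon-carbon double bond. C7, the inner end of that double bond, carries the trimethylsilyl group and O2. O2 is an ether oxygen, the bridge between C7 and Si3, and the carbonyl group is gone.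

Which bonds are new and which are gone? Si3-O2 forms, and Si3-C6 breaks. C6-C7 rises to a double bond, and C7-O2 drops to a single bond.

What surrounds the reacting atoms on the right? C6 has C7 and two hydrogens as its neighbours. Si3 has O2, two methyl carbons and one hydrogen as its neighbours.

The geometries come from B3LYP-D3(BJ)/def2-SVP and stay the same at both levels; electronic energies in the gas phase are used throughout; reaction energies are differences between the reactant and the product, each at its lowest located minimum. This step's reaction energy reads -16.4 kcal/mol at M06-2X/def2-TZVP and -13.8 kcal/mol at ωB97M-V/def2-TZVP; the shift is +2.6 kcal/mol. For this class (203 counted steps), shifts run from +2.5 kcal/mol to +3.4 kcal/mol in eight cases of ten, with a median of +2.9 kcal/mol; among those counted, this step lies inside that span. With a further step of this class in hand, the class's rule gives that step's reaction energy at ωB97M-V/def2-TZVP as the one at M06-2X/def2-TZVP plus 2.9 kcal/mol, give or take 0.5 kcal/mol, that span's farthest reach from its median; such a margin covers the move from one level to the other and says nothing of the error left at the second. On this step: -16.4 kcal/mol plus 2.9 kcal/mol gives -13.5 kcal/mol; at ωB97M-V/def2-TZVP the calculation gives -13.8 kcal/mol; the two values lie 0.3 kcal/mol apart, inside the margin.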